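What does the step `COC(=O)C[C:4](=[O:3])[SiH:1](C)C>>COC(=O)C[C:4][O:3][SiH:1](C)C` do to its atoms, and what does the calculation give for this step and for a further step of its class?

On the left stands `COC(=O)C[C:4](=[O:3])[SiH:1](C)C`. Its C4 is a carbonyl carbon, double-bonded to O3 and single-bonded to two neighbours: the silicon atom Si1 and a methylene carbon. Besides C4, Si1 carries one hydrogen and two methyl groups, and the methylene carbon links C4 to a methyl ester group. The molecule thus holds two carbonyl groups, with that one methylene carbon between them. On the right stands `COC(=O)C[C]O[SiH](C)C`, an isomer of the reactant. As drawn, from left to right, this step is a 1,2-shift of silicon from carbon to oxygen in an acylsilane.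

On the product side, the new bond is Si1-O3, and Si1-C4 is lost. C4-O3 drops to a single bond. O3, terminal in the reactant, now bridges C4 and Si1. C4 has two bonds in the product, one to O3 and one to the methylene carbon; it bears neither hydrogen nor formal charge, and as drawn it is a carbene carbon. Si1 has O3 in the place of C4.

The energies are electronic, in the gas phase; by reaction energy is meant the difference between the reactant and the product, each at its lowest located minimum; only the level of the energy changes: the geometries are those of B3LYP-D3(BJ)/def2-SVP. For this step the calculation gives a reaction energy of 30.6 kcal/mol at B3LYP/def2-SVP and of 32.3 kcal/mol at B3LYP-D3(BJ)/def2-SVP, a shift of +1.7 kcal/mol. Among the 105 steps counted for this class, shifts run from +0.9 kcal/mol to +2.8 kcal/mol in eight cases of ten, with a median of +1.8 kcal/mol; this step is among those counted and lies inside that span. For a further step in this class, add 1.8 kcal/mol to its reaction energy at B3LYP/def2-SVP to estimate the one at B3LYP-D3(BJ)/def2-SVP; the margin is 1.0 kcal/mol (how far the span above reaches from its median); such a margin covers the move from one level to the other and says nothing of the error left at the second. On this step: 30.6 kcal/mol plus 1.8 kcal/mol gives 32.4 kcal/mol, where B3LYP-D3(BJ)/def2-SVP gives 32.3 kcal/mol, a gap of 0.1 kcal/mol, inside the margin.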